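In the reaction `C/[N:9]=[N+:4](\C)[N-:6]C.FC(F)(F)[C:1]#[CH:2]>>C[N:9]1[N:4](C)[N:6](C)[C:1](C(F)(F)F)=[CH:2]1`, the three-nitrogen chain `C/[N:9]=[N+:4](\C)[N-:6]C` carries a methyl group on each of N9, N4 and N6. As drawn, N9 is doubly bonded to N4, N4 bears a formal positive charge and N6 a formal negative charge. The alkyne `[CH:2]#[C:1]C(F)(F)F` has a trifluoromethyl group on C1 and a hydrogen on C2. The chloro member, `C/[N:9]=[N+:4](\C)[N-:6]C.Cl[C:1]#[CH:2]>>C[N:9]1[N:4](C)[N:6](C)[C:1](Cl)=[CH:2]1`, has a chlorine atom on C1 in the place of that group and is the same in every other atom. The group that varies sits directly on an atom that gains a bond. N6-C1 forms at that carbon, and N9-C2 forms at the terminal carbon. N9-N4 drops to a single bond, and C2-C1 drops to a double bond. The ring of the product `CN1C=C(C(F)(F)F)N(C)N1C` has five atoms, as does that of `CN1C=C(Cl)N(C)N1C`.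

From the structures the forecaster reasoned that the nitrogen chain would be the electron-rich partner. It reasoned that the barrier should shrink as the empty π orbital of the alkyne comes down in energy. The trifluoromethyl group was thought to pull density out of the triple bond, with no lone pair to give back. The forecaster argued that the chloro group would also withdraw density, but that its lone pairs would donate part of it back. The forecaster judged that the size of the trifluoromethyl group would add only a small penalty at C1. The forecaster expected the trifluoromethyl member to have the lower barrier, and it guessed a definite gap between the two.

Unless something else is named, an energy here is an electronic energy at ωB97M-V/def2-TZVP on geometries from B3LYP-D3(BJ)/def2-SVP in the gas phase, and a barrier is counted from the separated molecules. On the ordering of the two barriers, the blind forecast that the trifluoromethyl member would have the lower barrier holds: the barrier in electronic energy above the separated molecules at ωB97M-V/def2-TZVP//B3LYP-D3(BJ)/def2-SVP in the gas phase for the trifluoromethyl member, 19.2 kcal/mol, is lower than that for the chloro member, 24.6 kcal/mol. The blind forecast of 1.5 kcal/mol for the gap by which the trifluoromethyl member would lie below the other, both barriers taken in electronic energy above the separated molecules at ωB97M-V/def2-TZVP//B3LYP-D3(BJ)/def2-SVP in the gas phase, came out 3.9 kcal/mol too small.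

In the calculation, the barrier in electronic energy above the separated molecules at ωB97M-V/def2-TZVP//B3LYP-D3(BJ)/def2-SVP in the gas phase of the chloro member lies 5.4 kcal/mol above that of the trifluoromethyl member. Two questions come next: how far the forming bonds have come at each transition state, and how evenly they change. Bond orders are Wiberg bond orders in the IAO basis, at B3LYP-D3(BJ)/def2-SVP. The bond to ask about next is N6-C1, on the carbon that bears the varied group, and then N9-C2 at the terminal carbon. For this pair of forming bonds, the two members are about the same in the mean share of their change in bond order that the two forming bonds have made, the share of its change in bond order that N9-C2 has made and the share of its change in bond order that N6-C1 has made, all at the transition state. Within the chloro member, N6-C1 and N9-C2 are about equally far along at the transition state of the chloro member. As a measure of evenness, the synchronicity at the transition state of the chloro member, 1.00, is larger than that at the transition state of the trifluoromethyl member, 0.86. The transition state is early in both members. At the far end of the step, with the five-membered ring closed, the reaction energy in electronic energy between the separate, relaxed molecules of the two sides at ωB97M-V/def2-TZVP//B3LYP-D3(BJ)/def2-SVP in the gas phase for the trifluoromethyl member, -60.1 kcal/mol, and that for the chloro member, -59.2 kcal/mol, are about the same. Finally, the barrier in electronic energy above the separated molecules at B3LYP-D3(BJ)/def2-SVP in the gas phase for the chloro member, 20.3 kcal/mol, is higher than that for the trifluoromethyl member, 14.3 kcal/mol.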